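Student: When someone quotes "the barrier" of this ring closure, which number do they mean?

Tutor: Look at the drawn molecule before any number. The reactant is `O=C/[CH:6]=[CH:4]/COC/[CH:9]=[CH:1]/[CH:3]=[CH2:8]`. An aldehyde group sits on C6, which is doubly bonded to C4. At the other end, C9, C1, C3 and C8 make up a butadiene unit, with C8 as the open methylene end. C4 and C9 each carry a methylene group, and these two methylene groups are joined through an ether oxygen. In the step, C8-C6 forms and C9-C4 forms. C3-C1 rises to a double bond, while C8-C3, C1-C9 and C6-C4 each drop to a single bond. The result is `O=C[C@@H:6]1[CH2:8][CH:3]=[CH:1][C@H:9]2COC[C@H:4]21`, a six-membered carbon ring with one double bond, sharing an edge with a five-membered ring that holds the oxygen. The saddle point considered is the one called cis, with the aldehyde carbonyl group s-trans to the C6-C4 double bond.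

From the structures alone, the forecaster reasoned that the aldehyde stays conjugated with the dienophile and should speed the step. It reasoned that joining both partners in one molecule would add some cost from the tether, and it expected that cost to stay small for a cis fusion. The forecaster argued that two new single bonds bought with two pi bonds should release much energy, and it thought that the lost conjugation of the aldehyde would take a part of that back.

Now a convention is needed: the level is ωB97M-V/def2-TZVP//B3LYP-D3(BJ)/def2-SVP in the gas phase and the energies are given in electronic energy, unless something else is named; a barrier is counted from the reactant at its lowest located minimum. In that convention the calculation finds a 24.5 kcal/mol barrier in electronic energy above the reactant at its lowest located minimum at ωB97M-V/def2-TZVP//B3LYP-D3(BJ)/def2-SVP in the gas phase. On the height of the saddle point, the blind forecast of 22.0 kcal/mol for the barrier in electronic energy above the reactant at its lowest located minimum at ωB97M-V/def2-TZVP//B3LYP-D3(BJ)/def2-SVP in the gas phase came out 2.5 kcal/mol too low. For the energy between the two sides, the computed result is a reaction energy in electronic energy between the separate, relaxed molecules of the two sides at ωB97M-V/def2-TZVP//B3LYP-D3(BJ)/def2-SVP in the gas phase that comes to -35.9 kcal/mol. The blind forecast of -38.0 kcal/mol for the reaction energy in electronic energy between the separate, relaxed molecules of the two sides at ωB97M-V/def2-TZVP//B3LYP-D3(BJ)/def2-SVP in the gas phase came out 2.1 kcal/mol too low.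

That was the bare electronic energy, and the same saddle point can be quoted in other kinds. Zero-point energy is the vibrational energy that a molecule keeps even in its lowest vibrational state. Adding it matters here: going from electronic energy to electronic energy with zero-point energy at B3LYP-D3(BJ)/def2-SVP in the gas phase raises the barrier, counted from the reactant at its lowest located minimum, by 1.1 kcal/mol. One kind further, going from electronic energy to enthalpy at B3LYP-D3(BJ)/def2-SVP in the gas phase moves the barrier, counted from the reactant at its lowest located minimum, by 0.3 kcal/mol, which counts as about the same. With the harmonic free energy the optimised structures yield a 28.9 kcal/mol barrier in free energy (harmonic, 1 atm) above the reactant at its lowest located minimum at ωB97M-V/def2-TZVP//B3LYP-D3(BJ)/def2-SVP in the gas phase. Changing the standard state, one obtains a 28.9 kcal/mol barrier in free energy (harmonic, 1 M) above the reactant at its lowest located minimum at ωB97M-V/def2-TZVP//B3LYP-D3(BJ)/def2-SVP in the gas phase. Treating the low modes after Grimme leaves a 27.8 kcal/mol barrier in free energy (low modes after Grimme, 1 atm) above the reactant at its lowest located minimum at ωB97M-V/def2-TZVP//B3LYP-D3(BJ)/def2-SVP in the gas phase.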